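The bonds to be made and broken can be read from the atom labels in `[CH:4]#[N+:9][NH-:2].CO/[CH:1]=[CH:8]/C>>CO[C@@H:1]1[CH:4]=[N:9][NH:2][C@H:8]1C`. The step drawn here, read from left to right, is a 1,3-dipolar cycloaddition of a nitrile imine to an alkene. Two new bonds have to be made, C4-C1 and N2-C8. Each joins an end of one molecule to an end of the other. The three-atom partner is `[CH:4]#[N+:9][NH-:2]`, a chain of C4, N9 and N2. C4 is the carbon end: it bears one hydrogen and is triple-bonded to N9. N9, the middle atom, carries a formal positive charge and bears nothing beyond its two neighbours. N2 is the nitrogen end: it bears one hydrogen and a formal negative charge, and it is singly bonded to N9. The two-atom partner is `CO/[CH:1]=[CH:8]/C`, with the reacting double bond between C1 and C8. C1 bears a methoxy group through its oxygen, plus one hydrogen; C8 bears a methyl group and one hydrogen. As drawn, the methoxy and methyl groups stand trans across that double bond. The new bonds pair C4 with the methoxy-bearing carbon C1, and N2 with the methyl-bearing carbon C8. On the way to the product, C4-N9 drops to a double bond and C1-C8 drops to a single bond. At the saddle point, the reacting atoms form a ring of five atoms. What is new in the product `CO[C@@H:1]1[CH:4]=[N:9][NH:2][C@H:8]1C` is a five-membered ring of three carbons and two nitrogens, closed by C4-C1 and N2-C8. C1 and C8 are now stereocentres, each bearing its original group and one hydrogen, and the formal charges of the chain are gone. Counted from the separated molecules: electronic energies, gas phase, geometries from B3LYP-D3(BJ)/def2-SVP throughout. This step's barrier reads 15.8 kcal/mol at B3LYP/def2-SVP and 9.5 kcal/mol at B3LYP-D3(BJ)/def2-SVP, a move by -6.3 kcal/mol. For that change the class's median is -6.6 kcal/mol over 173 steps computed alike; eight of ten lie between -7.9 kcal/mol and -5.7 kcal/mol; this step lies inside that span. In eight of ten or more of these steps the class's median, added to the barrier at B3LYP/def2-SVP, gave the barrier at B3LYP-D3(BJ)/def2-SVP to within 1.3 kcal/mol: on a next step of the class computed alike allow for that much. This step's own sum, 9.2 kcal/mol, misses its barrier at B3LYP-D3(BJ)/def2-SVP by 0.3 kcal/mol: within the allowance.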